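Look at the reaction on the board and begin with the groups on its two ring carbons: `CC(C)[C@:9]1(C)[O:8][O:7][O:2][CH2:1]1>>[O+:2]([O-:7])=[CH2:1].CC(C)[C:9](C)=[O:8]`.

What sits on C9? A methyl group and an isopropyl group, and its other two bonds run to O8 and C1, so C9 carries no hydrogen. The branching carbon of the isopropyl group stands right next to C9, and it bears two methyl groups of its own. C9 is also drawn with a defined configuration. What sits on C1? Two hydrogens and no other group, so C1 is a methylene end, bonded to O2 and to C9. You therefore have a ring with two quite different carbons as drawn.

Now step back and take the whole reactant. It is a five-membered ring of two carbons and three oxygens, and the three oxygens form an unbroken chain.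

The step drawn here, read from left to right, is a cycloreversion of a primary ozonide to a carbonyl oxide and a carbonyl compound.

Which bonds go? Two of them: C1-C9 breaks, and O7-O8 breaks. Cut those two and you have two fragments, one holding C1, O2 and O7, the other holding C9 and O8 with the methyl and isopropyl groups. Does any new bond join atoms that were apart? No: every bond on the right-hand side links atoms that are already linked in the reactant. What changes in the bonds that remain? C1-O2 rises to a double bond, and O8-C9 rises to a double bond.

Now read the products. The carbonyl oxide `[CH2:1]=[O+:2][O-:7]` keeps the methylene end at C1, with O2 bearing a formal positive charge and O7 a formal negative charge at the terminus. The ketone `C[C:9](=[O:8])C(C)C` has O8 as its carbonyl oxygen, and C9 keeps its methyl and isopropyl groups. The ketone is drawn with no configuration at C9. The reactant has no formal charge at any atom, and each of the two products is neutral overall.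

At B3LYP-D3(BJ)/def2-SVP in the gas phase: electronic energies, counted from the minimum at the reactant end of the path; a bond's progress is the share made of its change in Wiberg bond order between the path's two ends. The step has a barrier of 17.5 kcal/mol and a reaction energy of -8.0 kcal/mol. At the saddle point C1-C9 measures 1.90 Å (bond order 0.51) and O7-O8 measures 2.10 Å (bond order 0.35). There the two breaking bonds have come 55% of their way on the mean; in its class, 32 steps computed alike, the median is 54% and eight of ten lie between 53% and 58%: this step lies inside that span. Of these steps the half with a reaction energy of -10.1 kcal/mol or under has its saddle points at a median of 54%, the other half at 56%: in this class the bonds have come less far at the saddle points of the more downhill steps; this step is of the less downhill half. Taken class by class, 87 classes computed alike: the classes' saddle points lie at a median of 27% in the third with the most downhill median reaction energies (-107.9 kcal/mol to -31.5 kcal/mol), 39% in the middle third, 51% in the third at the uphill end (-9.5 kcal/mol to +39.7 kcal/mol); this step's class, at -10.1 kcal/mol, belongs to the middle third; for related steps textbooks know this direction, the more downhill the earlier the saddle point, as the Hammond postulate. In 0 of every 100 steps of this step's class the bond that stands in C1-C9's place is further along at the saddle point than the one in O7-O8's, in 91 the other way round; in 9 the two are level or no call can be made; in this step O7-O8 is the further along.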